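`C[C@@:6]1(c2cccc([N+](=O)[O-])c2)[CH:2]=[CH:8][CH2:3]1>>C/[C:6](c1cccc([N+](=O)[O-])c1)=[CH:2]/[CH:8]=[CH2:3]`

`C[C@:6]1(C(F)(F)C(F)(F)F)[CH:2]=[CH:8][CH2:3]1>>C/[C:6](C(F)(F)C(F)(F)F)=[CH:2]/[CH:8]=[CH2:3]`

The two reactions drawn here belong to one class: read from left to right, each is an electrocyclic ring opening of a cyclobutene.

The single change between the two structures is the group on C6: a 3-nitrophenyl group in the 3-nitrophenyl member, a pentafluoroethyl group in the pentafluoroethyl member. Each reactant is a four-membered carbocycle of C6, C2, C8 and C3. C2 and C8 are joined by the ring's double bond, C3 is a methylene carbon, and C6 is a quaternary ring carbon that bears a methyl group besides the varied group. In both reactions the drawing shows one bond broken and none formed: C6-C3 breaks and the ring opens. Along the remaining chain, C6-C2 rises to a double bond, C8-C3 rises to a double bond, and C2-C8 drops to a single bond. The varied group stands directly on a reacting atom, C6, one end of the bond that breaks; it has no bond to C2, C8 or C3. Each product is an open-chain diene whose four carbons run C6, C2, C8, C3: C3 is a methylene end, and C6, at the other end, carries the methyl group and the varied group.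

The geometries come from the gas phase for both media; a gap is called only where it is larger than 1.0 kcal/mol; a barrier means, for both members, the height above the reactant at its lowest located minimum; the barriers are told in electronic energy, all of them at B3LYP-D3(BJ)/def2-SVP.

The 3-nitrophenyl member's barrier stands at 32.7 kcal/mol and the pentafluoroethyl member's at 35.7 kcal/mol in the gas phase: the two lie 3.0 kcal/mol apart, and the 3-nitrophenyl member has the lower barrier.

In a conductor-like polarizable continuum model of acetonitrile the barrier is 32.3 kcal/mol for the 3-nitrophenyl member and 35.4 kcal/mol for the pentafluoroethyl member; the 3-nitrophenyl member's is the lower by 3.1 kcal/mol.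

Set against the gas phase, the conductor-like model of acetonitrile moves the 3-nitrophenyl member's barrier by -0.4 kcal/mol and the pentafluoroethyl member's by -0.3 kcal/mol; the pentafluoroethyl member's barrier less the 3-nitrophenyl member's makes a gap of +3.0 kcal/mol before the change and of +3.1 kcal/mol after, a move of 0.1 kcal/mol.

Over 177 counted pairs, made of 120 reactions of this class, the sizes of the moves have these medians: 0.2 kcal/mol for a barrier, 0.2 kcal/mol for a gap; for eight of ten gaps the move is 0.4 kcal/mol or less; among the 110 pairs with a called gap in the gas phase the order is the same in the conductor-like model of acetonitrile for 108, the other way round for none and too close to call for 2; this pair is one of those counted.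

Should a further pair of this class come up, the gap in the conductor-like model of acetonitrile is usually found within 0.4 kcal/mol of the gap in the gas phase; a barrier by itself moves by 0.2 kcal/mol in the median, no further than a gap (0.2 kcal/mol); these numbers leave aside how near the continuum model comes to the truth.

Here the gap moves by 0.1 kcal/mol and so lies within the 0.4 kcal/mol that eight of ten keep; the order of the two holds, with the 3-nitrophenyl member the lower in the gas phase as in the conductor-like model of acetonitrile.

How often such an estimate holds was counted on some computed cases of the class; for further cases it may hold less often.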